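`C[C@@:2]1([CH:5]=O)[CH:4]=[CH:3][CH:9]=[C:6]1C1CCCC1`

C2 carries a methyl group and the formyl carbon C5, and its ring neighbours are C4, with one hydrogen, and C6, with a cyclopentyl group: `C[C@@:2]1([CH:5]=O)[CH:4]=[CH:3][CH:9]=[C:6]1C1CCCC1>>C[C:2]1=[C:6](C2CCCC2)[CH:9]=[CH:3][C@H:4]1[CH:5]=O`. The ring has five carbons, and C2 is its one saturated atom. In the product C4 is the saturated ring atom, with a hydrogen and the formyl group on it, while the methyl and cyclopentyl groups stand on a double bond. The formyl carbon has moved from C2 to C4: C5-C2 breaks and C5-C4 forms. Around the ring, C2-C6 rises to a double bond, C3-C9 rises to a double bond, C4-C3 drops to a single bond and C9-C6 drops to a single bond.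

As drawn, from left to right, this step is a [1,5]-sigmatropic shift of an acyl group around a cyclopentadiene ring.

The forecaster judged the formyl group to be a good migrator for this kind of step. It reasoned that the carbonyl group could take up electron density from the breaking C5-C2 bond. The barrier should then be much lower than for a migrating methyl group and somewhat lower than for a migrating hydrogen. The forecaster reasoned that the reactant paid for two substituents on one ring carbon, and that the product put only hydrogen and the formyl group on C4. The product should also gain from a double bond with four substituents in place of one with three. The methyl and cyclopentyl groups would end up next to each other, which should cost something. The forecaster concluded that the product should be the more stable side.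

For the numbers, unless something else is named, an energy here is an electronic energy at ωB97M-V/def2-TZVP on geometries from B3LYP-D3(BJ)/def2-SVP in the gas phase, and a barrier is counted from the reactant at its lowest located minimum. The climb itself comes out as a barrier in electronic energy above the reactant at its lowest located minimum at ωB97M-V/def2-TZVP//B3LYP-D3(BJ)/def2-SVP in the gas phase that comes to 15.8 kcal/mol. The blind forecast of 22.0 kcal/mol for the barrier in electronic energy above the reactant at its lowest located minimum at ωB97M-V/def2-TZVP//B3LYP-D3(BJ)/def2-SVP in the gas phase lies 6.2 kcal/mol over the calculated value.

The first correction gives a barrier in electronic energy with zero-point energy above the reactant at its lowest located minimum at ωB97M-V/def2-TZVP//B3LYP-D3(BJ)/def2-SVP in the gas phase that comes to 14.8 kcal/mol. Next comes a barrier in enthalpy above the reactant at its lowest located minimum at ωB97M-V/def2-TZVP//B3LYP-D3(BJ)/def2-SVP in the gas phase that comes to 14.6 kcal/mol. The harmonic treatment then yields a barrier in free energy (harmonic, 1 atm) above the reactant at its lowest located minimum at ωB97M-V/def2-TZVP//B3LYP-D3(BJ)/def2-SVP in the gas phase that comes to 15.0 kcal/mol, and the other standard state yields a barrier in free energy (harmonic, 1 M) above the reactant at its lowest located minimum at ωB97M-V/def2-TZVP//B3LYP-D3(BJ)/def2-SVP in the gas phase that comes to 15.0 kcal/mol. The treatment of low modes after Grimme places each vibration's entropy between that of a harmonic oscillator and that of a free rotor, the softer the vibration the closer to the rotor, while zero-point energy and enthalpy stay harmonic. With that treatment the calculation has a barrier in free energy (low modes after Grimme, 1 atm) above the reactant at its lowest located minimum at ωB97M-V/def2-TZVP//B3LYP-D3(BJ)/def2-SVP in the gas phase that comes to 15.1 kcal/mol, and the other standard state yields a barrier in free energy (low modes after Grimme, 1 M) above the reactant at its lowest located minimum at ωB97M-V/def2-TZVP//B3LYP-D3(BJ)/def2-SVP in the gas phase that comes to 15.1 kcal/mol.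

Now the same structures at other levels. Keeping the structures of the saddle point and of the minima on both sides as B3LYP-D3(BJ)/def2-SVP gave them, the barrier in electronic energy above the reactant at its lowest located minimum in the gas phase is 15.0 kcal/mol at B3LYP-D3(BJ)/def2-SVP, 14.4 kcal/mol at M06-2X/def2-TZVP, 11.5 kcal/mol at PBE0-D3(BJ)/def2-TZVP and 15.8 kcal/mol at ωB97M-V/def2-TZVP. Two shifts against the level of the geometry belong here. In electronic energy in the gas phase, the change from B3LYP-D3(BJ)/def2-SVP to M06-2X/def2-TZVP//B3LYP-D3(BJ)/def2-SVP moves the barrier, counted from the reactant at its lowest located minimum, by 0.7 kcal/mol, which counts as about the same. In electronic energy in the gas phase, the change from B3LYP-D3(BJ)/def2-SVP to PBE0-D3(BJ)/def2-TZVP//B3LYP-D3(BJ)/def2-SVP lowers the barrier, counted from the reactant at its lowest located minimum, by 3.5 kcal/mol.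

Solvent comes last, with two continuum models for each of two solvents. Going from the gas phase to a conductor-like polarizable continuum model of acetonitrile at B3LYP-D3(BJ)/def2-SVP, in electronic energy, moves the barrier, counted from the reactant at its lowest located minimum, by 0.1 kcal/mol, which counts as about the same, and going from the gas phase to the SMD (solvation model based on density) continuum model of acetonitrile at B3LYP-D3(BJ)/def2-SVP, in electronic energy, moves the barrier, counted from the reactant at its lowest located minimum, by 0.1 kcal/mol, which counts as about the same. Going from the gas phase to a conductor-like polarizable continuum model of toluene at B3LYP-D3(BJ)/def2-SVP, in electronic energy, moves the barrier, counted from the reactant at its lowest located minimum, by 0.1 kcal/mol, which counts as about the same, and going from the gas phase to the SMD (solvation model based on density) continuum model of toluene at B3LYP-D3(BJ)/def2-SVP, in electronic energy, moves the barrier, counted from the reactant at its lowest located minimum, by 0.2 kcal/mol, which counts as about the same.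

That leaves where the step leads. The path closes with a reaction energy of -0.5 kcal/mol in electronic energy between the minima at the two ends of the path at B3LYP-D3(BJ)/def2-SVP in the gas phase. The step carries a reaction energy of -0.6 kcal/mol in electronic energy between the minima at the two ends of the path at ωB97M-V/def2-TZVP//B3LYP-D3(BJ)/def2-SVP in the gas phase. The comparison of both sides shows a reaction energy of -0.1 kcal/mol in electronic energy between the separate, relaxed molecules of the two sides at ωB97M-V/def2-TZVP//B3LYP-D3(BJ)/def2-SVP in the gas phase. The blind forecast of -4.0 kcal/mol for the reaction energy in electronic energy between the separate, relaxed molecules of the two sides at ωB97M-V/def2-TZVP//B3LYP-D3(BJ)/def2-SVP in the gas phase lies 3.9 kcal/mol under the calculated value.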